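`[H]/N=C\[N+:8](N)=[C-:4]\[H].C#[CH:6]`

C4 carries one hydrogen and a formal negative charge, and it is double-bonded to N8, which carries the formal positive charge. N8 also bears an amino group and a carbon that belongs to an imine group. The other reacting carbon, C6, is one end of a carbon-carbon triple bond and bears H6. Partner A is `[H]/[C-:4]=[N+:8](N)/C=N\[H]`, which bears C4 and N8, and partner B is `C#[CH:6]`, which bears H6 and C6.

Which bonds have to change? Read from the drawn product, C4 ends up carrying both the former H6 and C6. C4-H6 forms, C4-C6 forms, C6-H6 breaks, and C4-N8 drops to a single bond. The triple bond is still there in the product, and the amino and imine groups stand on N8 at both ends of the step.

Do these changes fall into separate stages? Along the path the bonds change in one stage.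

What does the saddle point look like? The bond that has to break starts with C6-H6 at 1.08 Å at the reactant end of the path. The optimised structure then has 1.24 Å for C4-H6 and 2.26 Å for C4-C6 and 1.45 Å for C6-H6 at the transition state. The new bonds end with C4-H6 at 1.10 Å at the product end of the path and C4-C6 at 1.47 Å.

How far has each bond come at that point? By bond order is meant the Wiberg bond order in the IAO basis, by charge the IAO charge. C4-H6 has covered 64% of the way to its product bond order at the transition state, C4-C6 has covered 40% of the way to its product bond order, and C6-H6 has covered 64% of the way to its product bond order. Comparing the two new bonds, C4-H6 is further along than C4-C6 at the transition state. For the two bonds to H6, C4-H6 and C6-H6 are about equally far along at the transition state.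

Where does this put the saddle point between reactant and product? On average the three forming and breaking bonds stand at 56% of their change in bond order at the transition state, and this is a central transition state.

Which partner gives electrons on the way there? Partner A has given up 0.13 e of charge at the transition state, and partner B has taken up 0.13 e of charge at the transition state.

How high is the climb to this point? Barriers are counted from the separated molecules; unless something else is named they are given in electronic energy, in the gas phase, at B3LYP-D3(BJ)/def2-SVP. For this step the calculation finds a 16.1 kcal/mol barrier in electronic energy above the separated molecules at B3LYP-D3(BJ)/def2-SVP in the gas phase.

What does it cost to bend each partner into its shape at the saddle point? The electronic distortion energy of partner B at B3LYP-D3(BJ)/def2-SVP in the gas phase, 35.2 kcal/mol, is larger than that of partner A, 5.7 kcal/mol. Set against this cost stands an electronic interaction energy of -24.9 kcal/mol between the two distorted partners at the transition state at B3LYP-D3(BJ)/def2-SVP in the gas phase. On the same geometries the more reliable ωB97M-V/def2-TZVP gives this step a barrier of 23.1 kcal/mol.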